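Two bonds have to be made in `FC(F)[C:7]#[N+:4][S-:5].C[CH:9]=[O:3]>>C[C@@H:9]1[C:7](C(F)F)=[N:4][S:5][O:3]1`: C7-C9 and S5-O3, and no bond breaks as drawn. C9-O3 drops to a single bond, and C7-N4, drawn triple in `FC(F)[C:7]#[N+:4][S-:5]`, is drawn double in `C[C@H:9]1[O:3][S:5][N:4]=[C:7]1C(F)F`. C7 carries the difluoromethyl group, while C9 carries a methyl group and one hydrogen. N4 bears a formal positive charge and S5 a formal negative charge in the starting molecule, and the product carries no formal charges. The product contains a ring of five atoms, which run carbon, carbon, nitrogen, sulfur, oxygen. As drawn, from left to right, this step is a 1,3-dipolar cycloaddition of a nitrile sulfide to a carbonyl group. This way round is computed here as a rival to the other one; whether partners of these two kinds take it in an experiment is not said here.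

One saddle point links these structures, and its height can be quoted as several different numbers, all correct. How high is it in bare electronic energy? Where does it stand in each further kind of energy, and which way does each step from one kind to the next go? Where does the path end?

To begin, what follows is electronic energy at ωB97M-V/def2-TZVP on geometries from B3LYP-D3(BJ)/def2-SVP in the gas phase wherever nothing else is named, with each barrier counted from the separated molecules. On that footing, the calculation finds a barrier of 14.6 kcal/mol in electronic energy above the separated molecules at ωB97M-V/def2-TZVP//B3LYP-D3(BJ)/def2-SVP in the gas phase. The first correction concerns the zero-point energy, and including it gives a barrier of 16.1 kcal/mol in electronic energy with zero-point energy above the separated molecules at ωB97M-V/def2-TZVP//B3LYP-D3(BJ)/def2-SVP in the gas phase. Going from electronic energy to electronic energy with zero-point energy at B3LYP-D3(BJ)/def2-SVP in the gas phase raises the barrier, counted from the separated molecules, by 1.5 kcal/mol.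

The enthalpy of activation is the enthalpy of the saddle point minus that of the separated molecules, where enthalpy adds thermal energy and a pressure-volume term to the electronic energy with zero-point energy. For this quantity the step has a barrier of 15.2 kcal/mol in enthalpy above the separated molecules at ωB97M-V/def2-TZVP//B3LYP-D3(BJ)/def2-SVP in the gas phase. Going from electronic energy to enthalpy at B3LYP-D3(BJ)/def2-SVP in the gas phase moves the barrier, counted from the separated molecules, by 0.6 kcal/mol, which counts as about the same.

Free energy is the next kind to consider. Here the computed step has a barrier of 29.0 kcal/mol in free energy (harmonic, 1 atm) above the separated molecules at ωB97M-V/def2-TZVP//B3LYP-D3(BJ)/def2-SVP in the gas phase. Going from electronic energy to free energy (harmonic, 1 atm) at B3LYP-D3(BJ)/def2-SVP in the gas phase raises the barrier, counted from the separated molecules, by 14.4 kcal/mol. A different treatment of the low modes gives a barrier of 29.1 kcal/mol in free energy (low modes after Grimme, 1 atm) above the separated molecules at ωB97M-V/def2-TZVP//B3LYP-D3(BJ)/def2-SVP in the gas phase. The standard state is the remaining choice, and switching it brings a barrier of 27.1 kcal/mol in free energy (harmonic, 1 M) above the separated molecules at ωB97M-V/def2-TZVP//B3LYP-D3(BJ)/def2-SVP in the gas phase. Going from electronic energy to free energy (harmonic, 1 M) at B3LYP-D3(BJ)/def2-SVP in the gas phase raises the barrier, counted from the separated molecules, by 12.5 kcal/mol. With both choices changed, the calculation arrives at a barrier of 27.2 kcal/mol in free energy (low modes after Grimme, 1 M) above the separated molecules at ωB97M-V/def2-TZVP//B3LYP-D3(BJ)/def2-SVP in the gas phase.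

What remains is the far end of the path, the ring itself. The step has a reaction energy of -17.0 kcal/mol in electronic energy between the minima at the two ends of the path at B3LYP-D3(BJ)/def2-SVP in the gas phase. The path shows a reaction energy of -30.6 kcal/mol in electronic energy between the minima at the two ends of the path at ωB97M-V/def2-TZVP//B3LYP-D3(BJ)/def2-SVP in the gas phase.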